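Only the structures and the bonds that change were open to the forecaster; the numbers of the calculation were closed to it. The reaction in view is `c1(cc(ccc1)Br)Nc1c2ccccc2[n:2]nc1.C[CH2:6][Br:7]>>[n+:2]1([CH2:6]C)c2c(cccc2)c(cn1)Nc1cc(ccc1)Br.[Br-:7]`. The step is a displacement of halide from an alkyl halide by the ring nitrogen of a pyridine-type heteroarene. N2 is the ring nitrogen bonded to a carbon of the fused benzene ring, and in the product it carries the ethyl group and the positive formal charge. The new bond N2-C6 forms and C6-Br7 breaks, and two neutral molecules give a cation and bromide.

The forecaster reasoned that the transition state would have to rely on internal electrostatics for its developing charges. It reasoned that the anilino group would help. It argued that the lone pair of the amine nitrogen should push density through the ring and stabilise the cationic charge. The forecaster thought that the peri hydrogen of the fused benzo ring would hinder the approach to N2. It expected the extra methyl group of the ethyl carbon to hinder attack from the back and to add to the barrier. The forecaster reasoned that joining two molecules into one would cost free energy on top of the electronic barrier. For the geometry, it expected C6-Br7 to stretch at the transition state, since the bromide would have to carry much of the charge. The forecaster judged that N2-C6 should be somewhat longer there than a finished bond. It expected the same hindrance to lengthen that bond slightly. The forecaster concluded with one value for the barrier and one length for each changing bond.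

Behind the energies and structures stands OrbMol v2, a neural network potential. The zero is the isolated molecules, with gas-phase free energy (298 K, 1 atm, Grimme's treatment of low modes), unless said otherwise. How high is the saddle point? The computation shows a 40.6 kcal/mol barrier. The blind forecast of 35.0 kcal/mol for the barrier lies 5.6 kcal/mol under the calculated value. The path began from a single starting conformer.

Now the geometry. The three reacting atoms form an angle N2-C6-Br7 of 165° in the transition state. Bond orders (Wiberg) and charges are those of GFN2-xTB. The carbon-bromine bond shows C6-Br7 measuring 1.96 Å at the path's start. Beside that, the optimised structure shows C6-Br7 with a bond order of 0.40 at the saddle and C6-Br7 at 2.56 Å at the transition state. The guess of 2.55 Å for C6-Br7 is 0.01 Å shorter than the calculated value.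

The new bond appears as N2-C6 at 1.49 Å at the product end. Against that, the computed geometry has N2-C6 with a bond order of 0.45 at the saddle point and N2-C6 at 1.92 Å in the transition state. The forecast of 2.02 Å for N2-C6 is 0.10 Å longer than the calculated value. The potential imitates ωB97M-V in def2-TZVPD.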